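`C[B:9](C)[C@H:5]1[CH:1]=[CH:2][CH:6]=[C:7]1C1CC1>>C[B:9](C)[C@@H:1]1[CH:5]=[C:7](C2CC2)[CH:6]=[CH:2]1`

`C[B:9](C)[C@H:5]1[CH:1]=[CH:2][CH:6]=[C:7]1Br>>C[B:9](C)[C@@H:1]1[CH:5]=[C:7](Br)[CH:6]=[CH:2]1`

Read from left to right, both reactions drawn here are of one class: each is a [1,5]-sigmatropic shift of a boryl group around a cyclopentadiene ring.

Same in both the cyclopropyl member and the bromo member: a five-membered carbon ring with two ring double bonds and a dimethylboryl group on the one saturated ring carbon. That carbon is C5, which also carries a hydrogen. Going round the ring in the reactant: C5, C1, C2, C6, C7, back to C5, with the double bonds between C1 and C2 and between C6 and C7. The bond change is the same in both members: B9-C1 forms and B9-C5 breaks, so boron ends up on C1, the ring neighbour of C5. In the same step, C5-C7 rises to a double bond, C2-C6 rises to a double bond, C1-C2 drops to a single bond and C6-C7 drops to a single bond. The one group that differs is on C7: a cyclopropyl group in the cyclopropyl member, a bromine atom in the bromo member. C7 is bonded to C5, the carbon that loses boron, and has no bond to C1, the carbon that gains it. Each product is again a substituted five-membered ring with two double bonds, with the dimethylboryl group and a hydrogen on C1, and with C5 between C1 and C7.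

All barriers here come from one level, B3LYP-D3(BJ)/def2-SVP, in the gas phase; no structure is optimised anew for the other kind of energy: geometries and harmonic frequencies are those of B3LYP-D3(BJ)/def2-SVP; gaps of 1.0 kcal/mol or less are left uncalled; the two barriers have the same kind of zero: the reactant at its lowest located minimum; a free energy here means 298.15 K and an ideal gas at 1 atm for every molecule.

The cyclopropyl member's barrier stands at 3.6 kcal/mol and the bromo member's at 4.7 kcal/mol in electronic energy: the two lie 1.1 kcal/mol apart, and the cyclopropyl member has the lower barrier.

In free energy the barrier is 4.2 kcal/mol for the cyclopropyl member and 5.5 kcal/mol for the bromo member; the gap is 1.3 kcal/mol, and the lower barrier is the cyclopropyl member's.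

Going from electronic energy to free energy, the barrier of the cyclopropyl member moves by +0.6 kcal/mol, that of the bromo member by +0.8 kcal/mol; the gap between the two, counted as the bromo member's barrier less the cyclopropyl member's, changes from +1.1 kcal/mol to +1.3 kcal/mol, by 0.2 kcal/mol.

Taking the counted pairs of the class together, 71 pairs of 53 reactions, the sizes of the moves have these medians: 0.6 kcal/mol for a barrier, 0.3 kcal/mol for a gap; for eight of ten gaps the move is 0.7 kcal/mol or less; where the gap is called in electronic energy, in 45 pairs, the order holds in free energy in 36, turns in none and is too close to call in 9; the count takes in this pair too.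

If a further pair of this class is in question, the estimate of the gap in free energy is the gap in electronic energy, to within 0.7 kcal/mol in eight cases of ten; against a gap's 0.3 kcal/mol, a barrier's own median move is 0.6 kcal/mol: twice as much or more; what is counted is what the change of the kind of energy does to a pair's gap, not the error of the harmonic treatment.

This pair's own move of the gap, 0.2 kcal/mol, lies within the 0.7 kcal/mol that covers eight cases of ten; the order of the two holds, with the cyclopropyl member the lower in electronic energy as in free energy.

How often such an estimate holds was counted on some computed cases of the class; for further cases it may hold less often.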